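Which bonds change in the step `C/[C:3](O)=[C:1](/O)N[CH:8]=[O:9]>>C[C:3]1(O)[O:9][CH:8]2N[C:1]21O`, and what barrier does it have? A carbon-carbon bond forms, a carbon-oxygen bond forms, a carbon-carbon double bond becomes a single bond and a carbon-oxygen double bond becomes a single bond: this pattern the step shares with the other members of its class, steps that start from one molecule, all from a public data set, all recomputed alike. The sorting looks at the changing bonds and at which of them share an atom, at nothing beyond in the molecule; the members hold up to 9 non-hydrogen atoms.

C1-C8 and C3-O9 have to be made, while C1-C3 and C8-O9 each drop to a single bond. The reactant is one open chain with no ring. C1 and C3 are the two carbons of its carbon-carbon double bond. C3 carries a methyl group and a hydroxyl group, and C1 carries a hydroxyl group and a nitrogen. That nitrogen bears one hydrogen and links C1 to C8, the carbon of a formyl group whose oxygen is O9. Between C3 and O9 the chain runs through C1, the nitrogen and C8. At the saddle point the reacting atoms C1, C3, O9 and C8 form a ring of four atoms. The product holds two rings that share the new C1-C8 bond: a four-membered ring of C1, C3, O9 and C8, and a three-membered ring of C1, C8 and the nitrogen. O9 is now a ring oxygen bonded to C3 and C8, C8 is a ring carbon bearing one hydrogen, and C1 and C3 each bear a hydroxyl group, with the methyl group on C3.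

Electronic energies in the gas phase, barriers from the minimum at the reactant end of the path; both levels on geometries from B3LYP-D3(BJ)/def2-SVP. 81.8 kcal/mol at B3LYP/def2-SVP, 81.2 kcal/mol at B3LYP-D3(BJ)/def2-SVP: this step's barrier moves by -0.6 kcal/mol between the two. In its class, 118 steps computed alike, the same change comes to -0.4 kcal/mol in the median and to between -0.9 kcal/mol and +0.4 kcal/mol in eight of ten: this step lies inside that span. In the median the class hardly moves, by -0.4 kcal/mol: what matters is the allowance; for a next step of this class computed alike, add the class's median to its barrier at B3LYP/def2-SVP and allow 0.8 kcal/mol either way for the barrier at B3LYP-D3(BJ)/def2-SVP: of the steps counted, eight of ten or more bear that out. With nothing added this step's barrier at B3LYP/def2-SVP lies 0.6 kcal/mol from the one at B3LYP-D3(BJ)/def2-SVP; the class's median brings it to 81.4 kcal/mol, which is 0.2 kcal/mol off: within the allowance. This step is one of the 118 steps counted.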